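`O=[c:5]1[o:1][c:7](-c2ccc(-c3ccoc3)o2)[n:2][s:6]1>>O=[C:5]=[O:1].c1cc(-c2ccc([C:7]#[N+:2][S-:6])o2)co1`

`O=[c:5]1[o:1][c:7](-c2ccc(-c3cc(F)cc(F)c3)o2)[n:2][s:6]1>>O=[C:5]=[O:1].Fc1cc(F)cc(-c2ccc([C:7]#[N+:2][S-:6])o2)c1`

As drawn, from left to right, either reaction is a loss of carbon dioxide from a 1,3,4-oxathiazol-2-one to a nitrile sulfide.

One thing differs between the two drawings: the 3-furyl member carries a 3-furyl group where the 3,5-difluorophenyl member carries a 3,5-difluorophenyl group. Everything else is shared. Each reactant has a five-membered heterocycle with the ring atoms O1, C5, S6, N2 and C7, in that order around the ring. C5 is a carbonyl carbon, bonded to O1 and S6 and bearing an exocyclic oxygen. C7 stands between O1 and N2 and bears a central furan ring, joined through the furan carbon next to its oxygen. The changed group stands on the furan's other carbon next to that oxygen. So it is on no reacting atom and next to none: the central furan lies between it and C7. In the 3-furyl member the group is a second furan, linked through a carbon one atom removed from its oxygen. In the 3,5-difluorophenyl member it is a benzene ring with a fluorine on each of the two positions meta to the link.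

In both reactions two bonds break, C7-O1 and S6-C5, and no bond forms. C5-O1 rises to a double bond, and C7-N2 is drawn as a triple bond in the product. The five-membered ring is gone. One product is carbon dioxide, made up of C5, O1 and the exocyclic oxygen. The other is the nitrile sulfide, a chain of C7, N2 and S6 on the central furan, with a formal positive charge on N2 and a formal negative charge on S6.

All barriers here are electronic energies in the gas phase; the zero of both barriers is the reactant at its lowest located minimum; gaps of 1.0 kcal/mol or less are left uncalled; both levels use one set of geometries, optimised at B3LYP-D3(BJ)/def2-SVP. At B3LYP-D3(BJ)/def2-SVP the barrier is 34.8 kcal/mol for the 3-furyl member and 35.4 kcal/mol for the 3,5-difluorophenyl member, a gap of 0.6 kcal/mol: too close to call. At ωB97M-V/def2-TZVP, the 3-furyl member has a barrier of 42.5 kcal/mol and the 3,5-difluorophenyl member one of 43.9 kcal/mol; the gap is 1.4 kcal/mol, and the lower barrier is the 3-furyl member's. Set against B3LYP-D3(BJ)/def2-SVP, ωB97M-V/def2-TZVP moves the 3-furyl member's barrier by +7.7 kcal/mol and the 3,5-difluorophenyl member's by +8.5 kcal/mol; the gap, the 3,5-difluorophenyl member's barrier less the 3-furyl member's, goes from +0.6 kcal/mol to +1.4 kcal/mol: a move of 0.8 kcal/mol. For the 189 pairs counted in this class, which 157 reactions make up, by size, the median move is 7.5 kcal/mol for a barrier and 0.4 kcal/mol for a gap, and eight gaps of ten move by 1.0 kcal/mol or less; of the 73 pairs whose gap is called at B3LYP-D3(BJ)/def2-SVP, the order at ωB97M-V/def2-TZVP is the same in 71, the reverse in none and too close to call in 2; this pair is one of those counted. When a further pair of the class is taken up, what the gap is at B3LYP-D3(BJ)/def2-SVP serves as the estimate at ωB97M-V/def2-TZVP, and eight of ten stay within 1.0 kcal/mol of that; a barrier by itself moves by 7.5 kcal/mol in the median, at least twice as far as a gap (0.4 kcal/mol); how true either level is lies outside these numbers. The gap of this pair moves by 0.8 kcal/mol, which lies within the 1.0 kcal/mol that covers eight cases of ten; and an order that cannot be called at B3LYP-D3(BJ)/def2-SVP is called at ωB97M-V/def2-TZVP: the lower barrier is the 3-furyl member's.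

How often such an estimate holds was counted on some computed cases of the class; for further cases it may hold less often.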